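`CC[C:5](=[O:7])/[C:2](COC)=[C:3](/C)[O:8][SiH3:4]>>CC/[C:5]([O:7][SiH3:4])=[C:2](\COC)[C:3](C)=[O:8]`

`CC[C:5](=[O:7])/[C:2](c1cccnc1)=[C:3](/C)[O:8][SiH3:4]>>CC/[C:5]([O:7][SiH3:4])=[C:2](\c1cccnc1)[C:3](C)=[O:8]`

The two reactions drawn here belong to one class: read from left to right, each is a 1,5-shift of a silyl group between the two oxygens of a silyl enol ether of a 1,3-dicarbonyl compound.

The methoxymethyl member bears a methoxymethyl group on C2 at the position where the 3-pyridyl member bears a 3-pyridyl group, and that is the single change between the two structures. In the methoxymethyl member, a methylene carbon links C2 to an ether oxygen, which carries a methyl group. In the 3-pyridyl member, C2 is bonded directly to a carbon of a pyridine ring, a ring of six atoms in which one carbon separates that point of attachment from the nitrogen.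

The remainder of each reactant is common to both. C5 is a ketone carbon, double-bonded to O7 and carrying an ethyl group. C3 carries a methyl group, is double-bonded to C2 and is single-bonded to O8, which holds the silyl group through Si4.

In both reactions the O7-Si4 bond forms and the O8-Si4 bond breaks. Along the chain between the two oxygens, C5-C2 rises to a double bond, C2-C3 drops to a single bond, C3-O8 rises to a double bond, and O7-C5 drops to a single bond. The changed group stands on C2, which keeps its three neighbours: C5, C3 and the group. C2 lies two bonds from O7 and two bonds from O8, the atoms between which Si4 passes. Each product is a silyl enol ether on the ethyl side, with C3 as the carbon of a methyl ketone.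

The level and the medium stay the same throughout: B3LYP-D3(BJ)/def2-SVP, in the gas phase; at 1.0 kcal/mol or less a gap counts as too close to call; both members' barriers are counted from the reactant at its lowest located minimum; each structure is optimised at B3LYP-D3(BJ)/def2-SVP, and the harmonic frequencies are computed on it at the same level; for the free energies every molecule counts as an ideal gas at 1 atm and 298.15 K.

The methoxymethyl member comes to a barrier of 3.2 kcal/mol in electronic energy, the 3-pyridyl member to one of 4.8 kcal/mol; between the two lies a gap of 1.6 kcal/mol, the methoxymethyl member being the lower.

For the methoxymethyl member the barrier in free energy is 4.0 kcal/mol, for the 3-pyridyl member it is 5.3 kcal/mol; between the two lies a gap of 1.3 kcal/mol, the methoxymethyl member being the lower.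

Going from electronic energy to free energy, the barrier of the methoxymethyl member moves by +0.8 kcal/mol, that of the 3-pyridyl member by +0.5 kcal/mol; taken as the 3-pyridyl member's barrier less the methoxymethyl member's, the gap is +1.6 kcal/mol in electronic energy and +1.3 kcal/mol in free energy, a move of 0.3 kcal/mol.

With 42 pairs of 51 reactions of this class counted, the sizes of the moves have these medians: 1.2 kcal/mol for a barrier, 0.4 kcal/mol for a gap; for eight of ten gaps the move is 0.6 kcal/mol or less; counted over the 16 pairs whose gap is called in electronic energy: the same order in free energy in 13, the other order in none, too close to call in 3; this pair is one of those counted.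

If a further pair of this class is in question, what the gap is in electronic energy serves as the estimate in free energy, and eight of ten stay within 0.6 kcal/mol of that; a single barrier is another matter: its median move, 1.2 kcal/mol, is at least twice the gap's, 0.4 kcal/mol; these numbers are on the change of the kind of energy alone, not on how true the harmonic treatment is.

Here the gap moves by 0.3 kcal/mol, which is within the allowance of 0.6 kcal/mol; and the order stands: the lower barrier is the methoxymethyl member's in electronic energy and in free energy.

How often such an estimate holds was counted on some computed cases of the class; for further cases it may hold less often.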